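What barrier does this step have in two kinds of calculation, and what can I take from it for a next step of its class?

Begin with the groups on the drawing, `N#C[C:2]1=[C:9](c2ccccc2Cl)[C@H:1]2O[C@@H:6]1[CH:8]=[CH:4]2>>N#C[c:2]1[c:9](-c2ccccc2Cl)[cH:1]o[cH:6]1.[CH:4]#[CH:8]`: a cyano group stands on C2 and an ortho-chlorophenyl group on C9, and these two carbons are joined by a double bond. As drawn, from left to right, this step is a retro-Diels-Alder loss of an alkyne from a 7-oxanorbornadiene to a furan.

Now let us go through the reactant patiently. C2 and C9 carry no hydrogen. Next to them stand C6, bonded to C2, and C1, bonded to C9. C1 and C6 each bear one hydrogen, and the ring oxygen links the two of them. C1 is also bonded to C4, and C6 to C8. C4 and C8 are joined by a second carbon-carbon double bond, and each bears one hydrogen and no other group. Reading round the carbons C1, C9, C2, C6, C8 and C4 gives a six-membered ring, and the oxygen bridges it between C1 and C6. The chlorine stands on the aryl ring, at the carbon next to the one bonded to C9.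

Two bonds break in this step: C1-C4 and C6-C8. C1-C9 rises to a double bond and C2-C6 rises to a double bond, while C9-C2 drops to a single bond. C8-C4 rises to a triple bond. The five-membered ring of the oxygen, C1, C9, C2 and C6 is now the furan `N#Cc1cocc1-c1ccccc1Cl`, and C4 and C8 leave as acetylene, `C#C`.

On geometries from B3LYP-D3(BJ)/def2-SVP throughout: electronic energies in the gas phase, with barriers from the reactant at its lowest located minimum. Between B3LYP/def2-SVP and B3LYP-D3(BJ)/def2-SVP this step's barrier moves by +0.2 kcal/mol: from 39.7 kcal/mol to 39.9 kcal/mol. Its class, 193 steps computed alike, has a median of 0.0 kcal/mol for that change, with eight of ten from -0.5 kcal/mol to +0.7 kcal/mol: this step lies inside that span. Between B3LYP/def2-SVP and B3LYP-D3(BJ)/def2-SVP the class's median move is small, 0.0 kcal/mol: on a next step of this class computed alike it is the allowance that counts: 0.7 kcal/mol around the barrier at B3LYP/def2-SVP with the median added, as in eight of ten or more of these steps. This step's own sum, 39.7 kcal/mol, misses its barrier at B3LYP-D3(BJ)/def2-SVP by 0.2 kcal/mol: within the allowance; taken as it is, the barrier at B3LYP/def2-SVP misses that at B3LYP-D3(BJ)/def2-SVP by 0.2 kcal/mol; this step is one of the 193 steps counted.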